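`C[C:1](=O)[O:5][CH:8](O)O`

The bonds C1-H8, H8-C8, C1-O5 and C8-O5 are the ones that change in `C[C:1](=O)[O:5][CH:8](O)O>>C[CH:1]=O.O[C:8](O)=[O:5]`. A carbon-hydrogen bond forms, a carbon-hydrogen bond breaks, a carbon-oxygen bond breaks and a carbon-oxygen single bond becomes a double bond: this step and the other members of its class, steps that start from one molecule, taken from two public data sets and computed anew, share this pattern of bonds. The sorting looks at the changing bonds and at which of them share an atom, at nothing beyond in the molecule; the members hold up to 9 non-hydrogen atoms. The reactant is a single molecule, an ester. Its ester oxygen O5 links the carbonyl carbon C1, which also bears a methyl group and the carbonyl oxygen, to C8, which bears two hydroxyl groups and the hydrogen H8. In the reactant H8 stands on C8, and C1 carries no hydrogen. The H8-C8 bond breaks and C1-H8 forms, which passes H8 from C8 to C1; in the same step C1-O5 breaks and C8-O5 rises to a double bond. At the saddle point C1, H8, C8 and O5 form a ring of four atoms. The one molecule of the reactant gives two molecules. One product is acetaldehyde, whose carbonyl carbon C1 now bears the former H8; the other is carbonic acid, whose carbon C8 now holds O5 as its carbonyl oxygen beside the two hydroxyl groups. In this class one molecule passes through the saddle point; its barriers here are measured from the minimum at the reactant end of the path, at B3LYP-D3(BJ)/def2-SVP, gas phase, on that level's own geometries and harmonic frequencies. Vibrations keep half a quantum each even at absolute zero: the zero-point energy; its change on the way to the saddle point goes into the barrier. With zero-point energy the barrier of this step reads 57.3 kcal/mol, in electronic energy 60.6 kcal/mol: they differ by the correction, -3.3 kcal/mol. Counted over 63 of the class's steps, the correction has a median of -4.3 kcal/mol; the middle four fifths reach from -5.5 kcal/mol to -3.4 kcal/mol; the step told here lies over that range. A margin of 1.2 kcal/mol around the electronic barrier less 4.3 kcal/mol took in at least four in five of these steps: keep it for a further step. Applied here the rule yields 56.3 kcal/mol, the calculation 57.3 kcal/mol; that leaves 1.0 kcal/mol, which is inside the margin; the margin is the greater distance from the median to an end of the range, so a step past the end nearer the median may still fall inside it.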